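How high is the barrier of this step, `FC(F)[CH2:3][OH:8].Fc1cccc(C[CH:4]=[O:9])c1>>FC(F)[CH:3]=[O:8].Fc1cccc(C[CH2:4][OH:9])c1`, and how far does that number differ from one level of theory to another?

Two bonds have to be made here, H3-C4 and H8-O9, and two have to be broken, H3-C3 and O8-H8. Let us read that slowly off the drawing. On the left, C3 carries the oxygen O8 of the alcohol, and it is also joined to the difluoromethyl group. O8 holds H8, and C3 holds H3. In the second molecule, an aldehyde, C4 is doubly bonded to O9, and a methylene group links C4 to a benzene ring with a fluorine on it. On the right, the former H3 is bonded to C4 and the former H8 is bonded to O9, so both hydrogens have changed molecules. C3-O8 rises to a double bond, and C4-O9 drops to a single bond. The alcohol has become an aldehyde, and the aldehyde an alcohol. The step drawn here, read from left to right, is an uncatalysed transfer of two hydrogens from an alcohol to a carbonyl group.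

A barrier needs a saddle point. The saddle point and the minima on both sides were optimised at B3LYP-D3(BJ)/def2-SVP, and each other level is a single point on those same structures. What does going from that level to each of the others do to the barrier? And what are the reaction energies, level by level? These are questions for the calculation. Here the level is B3LYP-D3(BJ)/def2-SVP in the gas phase, energies are told in electronic energy and a barrier is measured from the separated molecules, save where something else is named.

Take the shifts ahead of the barriers themselves. Begin with the level whose basis set is the one used for the geometry. With B3LYP-D3(BJ)/def2-SVP as the reference, B3LYP/def2-SVP//B3LYP-D3(BJ)/def2-SVP gives a barrier, counted from the separated molecules, that is 5.6 kcal/mol higher, in electronic energy in the gas phase. Now comes a different functional with a different basis set. With B3LYP-D3(BJ)/def2-SVP as the reference, M06-2X/6-311+G(d,p)//B3LYP-D3(BJ)/def2-SVP gives a barrier, counted from the separated molecules, that is 9.7 kcal/mol higher, in electronic energy in the gas phase. The remaining two levels share one basis set, and we take them one after the other. With B3LYP-D3(BJ)/def2-SVP as the reference, ωB97M-V/def2-TZVP//B3LYP-D3(BJ)/def2-SVP gives a barrier, counted from the separated molecules, that is 10.5 kcal/mol higher, in electronic energy in the gas phase. Then the other member of the pair. With B3LYP-D3(BJ)/def2-SVP as the reference, ωB97X-D/def2-TZVP//B3LYP-D3(BJ)/def2-SVP gives a barrier, counted from the separated molecules, that is 9.6 kcal/mol higher, in electronic energy in the gas phase.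

Now the barriers themselves, in the same order of levels, with the reference in front. Level after level on the same structures (the saddle point and the minima on both sides, from B3LYP-D3(BJ)/def2-SVP), the barrier in electronic energy above the separated molecules in the gas phase reads 20.9 kcal/mol at B3LYP-D3(BJ)/def2-SVP, 26.5 kcal/mol at B3LYP/def2-SVP, 30.6 kcal/mol at M06-2X/6-311+G(d,p), 31.4 kcal/mol at ωB97M-V/def2-TZVP and 30.5 kcal/mol at ωB97X-D/def2-TZVP.

The last thing you need is the reaction energy, taken in that same order. The reference has a 6.4 kcal/mol reaction energy at B3LYP-D3(BJ)/def2-SVP in the gas phase, in electronic energy, between the separate, relaxed molecules of the two sides. Next comes a 7.1 kcal/mol reaction energy at B3LYP/def2-SVP//B3LYP-D3(BJ)/def2-SVP in the gas phase, in electronic energy, between the separate, relaxed molecules of the two sides. After that stands a 7.0 kcal/mol reaction energy at M06-2X/6-311+G(d,p)//B3LYP-D3(BJ)/def2-SVP in the gas phase, in electronic energy, between the separate, relaxed molecules of the two sides. The pair that shares a basis set begins with a 6.5 kcal/mol reaction energy at ωB97M-V/def2-TZVP//B3LYP-D3(BJ)/def2-SVP in the gas phase, in electronic energy, between the separate, relaxed molecules of the two sides. Its other member has a 6.4 kcal/mol reaction energy at ωB97X-D/def2-TZVP//B3LYP-D3(BJ)/def2-SVP in the gas phase, in electronic energy, between the separate, relaxed molecules of the two sides.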